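What do people mean by "the barrier" of this step, when I keep seeing different numbers for the same saddle point?

Let us start from the drawing, with no number in sight: `CC(C)[N:8]=[N+:1]=[N-:3].FC(F)(F)[C:2]#[N:7]>>CC(C)[n:8]1[n:1][n:3][n:7][c:2]1C(F)(F)F`. On the left, N8 carries the isopropyl group and is bonded to N1, which is bonded to the terminal N3. In the other molecule, C2 carries the trifluoromethyl group and is triply bonded to N7. On the right, the two molecules have become one. The product is a five-membered ring of four nitrogens and one carbon, with the two groups on neighbouring ring atoms. Reading the labels, N8-C2 forms and N3-N7 forms. The step drawn here, read from left to right, is a 1,3-dipolar cycloaddition of an organic azide to a nitrile.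

The questions are now plain. How high does the path climb between these two ends? Where does one stand when measuring that height? And what becomes of the height when the same structures go to another method?

We need a convention before we can talk about energies. Throughout, energies are given in electronic energy at ωB97M-V/def2-TZVP//B3LYP-D3(BJ)/def2-SVP in the gas phase, unless something else is named, and a barrier is counted from the separated molecules. Taken that way, the saddle point of this step carries a 17.0 kcal/mol barrier in electronic energy above the separated molecules at ωB97M-V/def2-TZVP//B3LYP-D3(BJ)/def2-SVP in the gas phase.

Now look at the reactant end of the path itself. There the two partners form a complex, a minimum of its own, and that minimum is a second starting point. Counted from it, the same saddle point has a 21.1 kcal/mol barrier in electronic energy above the complex of the two partners at ωB97M-V/def2-TZVP//B3LYP-D3(BJ)/def2-SVP in the gas phase.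

How far apart do the two starting points lie at the level that produced the geometries? Counted from the complex of the two partners the barrier in electronic energy at B3LYP-D3(BJ)/def2-SVP in the gas phase is 6.1 kcal/mol higher than counted from the separated molecules. One caution: in a basis of this size each partner borrows the other's basis functions once the two are close, which lowers the complex and the transition state by a few kcal/mol against the separated molecules (basis-set superposition).

Now leave the starting point alone and turn to the method. The structures stay as they are, and the energy evaluated on them is what changes. With the saddle point and the minima on both sides kept as optimised at B3LYP-D3(BJ)/def2-SVP, the barrier in electronic energy above the separated molecules in the gas phase comes to 11.3 kcal/mol at B3LYP-D3(BJ)/def2-SVP, 16.1 kcal/mol at M06-2X/6-311+G(d,p), 19.3 kcal/mol at M06-2X/def2-TZVP and 17.0 kcal/mol at ωB97M-V/def2-TZVP.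

Two of these can be set directly beside the geometry's own level. Set against B3LYP-D3(BJ)/def2-SVP, M06-2X/6-311+G(d,p)//B3LYP-D3(BJ)/def2-SVP raises the barrier, counted from the separated molecules, by 4.8 kcal/mol, both in electronic energy in the gas phase. In the same way, set against B3LYP-D3(BJ)/def2-SVP, M06-2X/def2-TZVP//B3LYP-D3(BJ)/def2-SVP raises the barrier, counted from the separated molecules, by 8.0 kcal/mol, both in electronic energy in the gas phase.

Where does the step lead? The ring stands at the other end of the path. The path ends with a -34.2 kcal/mol reaction energy in electronic energy between the minima at the two ends of the path at B3LYP-D3(BJ)/def2-SVP in the gas phase. It also carries a -37.4 kcal/mol reaction energy in electronic energy between the minima at the two ends of the path at ωB97M-V/def2-TZVP//B3LYP-D3(BJ)/def2-SVP in the gas phase.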